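`CC(C)(C)C[C@:4]1([Br:3])[N:8]=[N:1]1`

Which groups sit at the reacting atoms? C4 carries the bromine atom Br3 and a methylene group, and that methylene group carries a tert-butyl group. N1 and N8 carry no group at all. The reaction as drawn is `CC(C)(C)C[C@:4]1([Br:3])[N:8]=[N:1]1>>CC(C)(C)C[C:4][Br:3].[N:8]#[N:1]`. As drawn, from left to right, this step is a loss of dinitrogen from a diazirine to a carbene.

What stands on each side? The left side is a single molecule, `CC(C)(C)CC1(Br)N=N1`, with a three-membered ring of one carbon and two nitrogens. The right side holds two molecules, the carbene `CC(C)(C)C[C]Br` and dinitrogen `N#N`.

Which bonds are gone, and which are new? C4-N8 breaks and C4-N1 breaks, which opens the ring and parts both nitrogens from the carbon. No bond appears between atoms that were apart on the left side. N8-N1 links the same two atoms on both sides, drawn double on the left and triple on the right.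

What is left at the carbon? C4 is drawn with two bonds on the right side, where it had four on the left. N1 and N8 have each other as their one partner.

Both reaction energies are differences between the separate, relaxed molecules of the two sides, product side less reactant side; geometries, harmonic frequencies and energies are all computed at B3LYP-D3(BJ)/def2-SVP in the gas phase; throughout this class one molecule becomes two; each species counts as an ideal gas at 1 atm, 298.15 K. This step's reaction energy: 13.5 kcal/mol in electronic energy, -1.2 kcal/mol in free energy; the correction is -14.7 kcal/mol. -11.6 kcal/mol is the entropy term by itself: splitting one molecule into two trades vibration for translation and rotation; the rest of the correction, -3.1 kcal/mol, is zero-point energy and thermal enthalpy. Over 8,144 computed steps of every class in which one molecule becomes two (up to 24 non-hydrogen atoms), the correction has a median of -15.1 kcal/mol, and four in five lie between -17.1 kcal/mol and -13.3 kcal/mol; so a step of no known class is estimated by its electronic reaction energy less 15.1 kcal/mol, with 2.0 kcal/mol as the margin. That margin comes from the steps counted, most of which lose a small molecule, and does not hold for every class: many steps that split a molecule take off about 18 kcal/mol. For the 107 steps counted in this class alone the correction has a median of -14.3 kcal/mol and spans -14.8 kcal/mol to -12.9 kcal/mol in four cases of five; this step's own correction lies inside that range. The reaction energy in free energy of a further step of this class is estimated by its electronic reaction energy less 14.3 kcal/mol, the margin being 1.4 kcal/mol (how far that range reaches from its median); such a margin covers the correction alone and says nothing of how accurate either reaction energy is. On this step the coarser rule gives -1.6 kcal/mol against -1.2 kcal/mol computed: 0.4 kcal/mol apart, inside the coarser rule's margin of 2.0 kcal/mol. With the class known, 13.5 kcal/mol less 14.3 kcal/mol comes to -0.8 kcal/mol, which leaves 0.4 kcal/mol to the computed -1.2 kcal/mol, inside the class's margin of 1.4 kcal/mol; of the two rules neither lands nearer. On the same geometries the more reliable ωB97M-V/def2-TZVP gives this step an electronic reaction energy of +7.6 kcal/mol.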